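How do the four computed paths by which `C=[N+](C)[N-]C(C)=O` adds across `C/C=C/[N+](=O)[O-]` differ, and what goes with the barrier among them?

In `CC(=O)[N-:5][N+:9](C)=[CH2:1]` the methylene end C1 is doubly bonded to N9, and N9 carries a methyl group and the positive formal charge. N9 is also bonded to N5, which carries the negative formal charge and an acetyl group. The two ends of this chain, C1 and N5, are the atoms that react. In `C/[CH:6]=[CH:4]/[N+](=O)[O-]` the double bond joins C6 and C4, and the two groups stand trans across it. C6 bears a methyl group and C4 bears the nitro group.

The fork lies in which end of the chain meets which alkene carbon. In one pairing C1-C6 and N5-C4 form, and the nitro-bearing carbon ends up on nitrogen. In the other pairing C1-C4 and N5-C6 form, and the nitro-bearing carbon ends up on carbon. In both pairings C1-N9 drops to a single bond and C6-C4 drops to a single bond. Each product as drawn is a five-membered ring with its two nitrogen atoms side by side. Each pairing comes in an endo and an exo form, which gives four named paths. The endo nitro-bearing carbon at nitrogen path leads to `CC(=O)N1[C@H]([N+](=O)[O-])[C@@H](C)CN1C`, the exo nitro-bearing carbon at carbon path to `CC(=O)N1[C@H](C)[C@@H]([N+](=O)[O-])CN1C`, the exo nitro-bearing carbon at nitrogen path to `CC(=O)N1[C@@H]([N+](=O)[O-])[C@H](C)CN1C` and the endo nitro-bearing carbon at carbon path to `CC(=O)N1[C@@H](C)[C@H]([N+](=O)[O-])CN1C`. Within each pairing the endo and exo products as drawn are mirror images, but the reactants are achiral, so each path gives both enantiomers.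

From the structures one would expect the nitro group to make C6 the electrophilic site of the alkene. The forecaster reasoned that C4 would be the carbon able to pass negative charge into the nitro group. It reasoned that N5 would be the nucleophilic end of the dipole and that C1 would be the electrophilic end. The forecaster argued that N5 bonding to C6 and C1 bonding to C4 would be the matched combination. It expected repulsion between the nitro group and the acetyl group on N5 in the reversed pairing. The forecaster reasoned that both paths of the reversed pairing would lie above the other two. The forecaster thought that an endo path would bring the oxygens of the nitro group near the acetyl oxygen and the methyl group on N9. The forecaster expected that the exo path would have the lower barrier in both pairings.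

Energies are given in electronic energy at ωB97M-V/def2-TZVP//B3LYP-D3(BJ)/def2-SVP in the gas phase, unless something else is named, and a barrier is counted from the separated molecules. The blind forecast that the barriers would rise in the order the exo nitro-bearing carbon at carbon path, the endo nitro-bearing carbon at carbon path, the exo nitro-bearing carbon at nitrogen path and the endo nitro-bearing carbon at nitrogen path does not hold: in rising order of the barrier in electronic energy above the separated molecules at ωB97M-V/def2-TZVP//B3LYP-D3(BJ)/def2-SVP in the gas phase: the endo nitro-bearing carbon at carbon path, 4.7 kcal/mol; the exo nitro-bearing carbon at carbon path, 7.0 kcal/mol; the endo nitro-bearing carbon at nitrogen path, 8.9 kcal/mol, and the exo nitro-bearing carbon at nitrogen path, 9.3 kcal/mol, about the same. The endo nitro-bearing carbon at carbon path is favoured over the exo nitro-bearing carbon at carbon path, of the paths computed, and the barrier in electronic energy above the separated molecules at ωB97M-V/def2-TZVP//B3LYP-D3(BJ)/def2-SVP in the gas phase of the endo nitro-bearing carbon at carbon path lies 2.3 kcal/mol below that of the exo nitro-bearing carbon at carbon path. Across all four paths the calculation finds a range of 4.6 kcal/mol between the lowest and the highest value of the barrier in electronic energy above the separated molecules at ωB97M-V/def2-TZVP//B3LYP-D3(BJ)/def2-SVP in the gas phase in the series.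

Next come the transition states themselves. By bond order is meant the Wiberg bond order in the IAO basis, by charge the IAO charge, at B3LYP-D3(BJ)/def2-SVP. What the four have in common comes first: the transition state is early in all four paths. On average the two forming bonds stand at 31% of their change in bond order at the transition state of the endo nitro-bearing carbon at nitrogen path, and on average the two forming bonds stand at 31% of their change in bond order at the transition state of the exo nitro-bearing carbon at carbon path. On average the two forming bonds stand at 31% of their change in bond order at the transition state of the exo nitro-bearing carbon at nitrogen path, and on average the two forming bonds stand at 31% of their change in bond order at the transition state of the endo nitro-bearing carbon at carbon path.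

The balance between the two forming bonds is the next question: in rising order of the synchronicity at the transition state: the endo nitro-bearing carbon at nitrogen path, 0.62, and the exo nitro-bearing carbon at nitrogen path, 0.66, about the same; the exo nitro-bearing carbon at carbon path, 0.80, and the endo nitro-bearing carbon at carbon path, 0.82, about the same. At the transition state of the endo nitro-bearing carbon at nitrogen path, C1-C6 is further along than N5-C4, and at the transition state of the exo nitro-bearing carbon at nitrogen path, C1-C6 is further along than N5-C4.

The methylene end can be read in the same way. The two paths with the nitro-bearing carbon at nitrogen show -0.17 e on C1 at the transition state of the endo nitro-bearing carbon at nitrogen path and -0.16 e on C1 at the transition state of the exo nitro-bearing carbon at nitrogen path. The two paths with the nitro-bearing carbon at carbon show -0.13 e on C1 at the transition state of the exo nitro-bearing carbon at carbon path and -0.14 e on C1 at the transition state of the endo nitro-bearing carbon at carbon path.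

Does the charge on C1 go along with the barrier here?

Among the four paths, in every pair that differs in both, the lower barrier in electronic energy above the separated molecules at ωB97M-V/def2-TZVP//B3LYP-D3(BJ)/def2-SVP in the gas phase goes with the less negative charge on C1 at the transition state; in two further pairs the barrier differs though that charge does not.

Next come the reaction energies of the four paths. In rising order of the reaction energy in electronic energy between the separate, relaxed molecules of the two sides at ωB97M-V/def2-TZVP//B3LYP-D3(BJ)/def2-SVP in the gas phase: the endo nitro-bearing carbon at carbon path, -48.9 kcal/mol, and the exo nitro-bearing carbon at carbon path, -48.9 kcal/mol, about the same; the endo nitro-bearing carbon at nitrogen path, -47.7 kcal/mol, and the exo nitro-bearing carbon at nitrogen path, -47.7 kcal/mol, about the same.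

Does the reaction energy go along with the barrier here?

Among the four paths, in every pair that differs in both, the lower barrier in electronic energy above the separated molecules at ωB97M-V/def2-TZVP//B3LYP-D3(BJ)/def2-SVP in the gas phase goes with the lower reaction energy between the separate, relaxed molecules of the two sides; in one further pair the barrier differs though the reaction energy does not.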